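Bonds to make and break, read off `C[C:5](Br)=[CH2:2].FC(F)(F)[C:4](=[O:10])[O:1][OH:3]>>C[C@@:5]1(Br)[CH2:2][O:3]1.FC(F)(F)[C:4]([OH:10])=[O:1]`: C2-O3, C5-O3 and H3-O10 form, O3-H3 and O3-O1 break. The step drawn here, read from left to right, is an epoxidation of an alkene by a peracid (the Prilezhaev reaction).

Notes on the structures. O3 is the outer oxygen of the peroxy chain and carries H3. O1 is the inner one, bonded to C4, and C4 also carries the trifluoromethyl group and the carbonyl oxygen O10. On the alkene, C5 carries the methyl group and the bromine, and C2 is the methylene end. On the right-hand side, O3 bridges C2 and C5 in a three-membered ring, and C2-C5 drops to a single bond. The former H3 now sits on O10, C4-O10 drops to a single bond, and O1-C4 rises to a double bond.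

The saddle point and the minima on both sides were optimised at B3LYP-D3(BJ)/def2-SVP in gas phase. Every other level here is a single point on those geometries. Open questions for later me: how high is the barrier at the level of the geometry, what does each other level give for this same saddle point, and what does the reaction energy come to at each?

Convention for these notes: energies are given in electronic energy at B3LYP-D3(BJ)/def2-SVP in the gas phase, unless something else is named, and a barrier is counted from the separated molecules. For the saddle point, the calculation gives a barrier of 9.2 kcal/mol in electronic energy above the separated molecules at B3LYP-D3(BJ)/def2-SVP in the gas phase. The first single point yields a barrier of 13.1 kcal/mol in electronic energy above the separated molecules at B3LYP/def2-SVP//B3LYP-D3(BJ)/def2-SVP in the gas phase. The next one comes out as a barrier of 12.9 kcal/mol in electronic energy above the separated molecules at PBE0-D3(BJ)/def2-SVP//B3LYP-D3(BJ)/def2-SVP in the gas phase. Then there is a barrier of 19.3 kcal/mol in electronic energy above the separated molecules at ωB97X-D/def2-SVP//B3LYP-D3(BJ)/def2-SVP in the gas phase. The remaining level, with its own basis set, yields a barrier of 22.5 kcal/mol in electronic energy above the separated molecules at M06-2X/6-31G(d)//B3LYP-D3(BJ)/def2-SVP in the gas phase.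

Now the two ends of the step, same level order. The calculation arrives at a reaction energy in electronic energy between the separate, relaxed molecules of the two sides at B3LYP-D3(BJ)/def2-SVP in the gas phase that comes to -51.9 kcal/mol. The first single point has a reaction energy in electronic energy between the separate, relaxed molecules of the two sides at B3LYP/def2-SVP//B3LYP-D3(BJ)/def2-SVP in the gas phase that comes to -51.9 kcal/mol. Next is a reaction energy in electronic energy between the separate, relaxed molecules of the two sides at PBE0-D3(BJ)/def2-SVP//B3LYP-D3(BJ)/def2-SVP in the gas phase that comes to -56.9 kcal/mol. After it stands a reaction energy in electronic energy between the separate, relaxed molecules of the two sides at ωB97X-D/def2-SVP//B3LYP-D3(BJ)/def2-SVP in the gas phase that comes to -57.2 kcal/mol. The remaining level has a reaction energy in electronic energy between the separate, relaxed molecules of the two sides at M06-2X/6-31G(d)//B3LYP-D3(BJ)/def2-SVP in the gas phase that comes to -57.4 kcal/mol.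

Back to the saddle point: how far does each barrier sit from the number at the level of the geometry? What does the dispersion term do here? At B3LYP-D3(BJ)/def2-SVP, in electronic energy, the D3(BJ) dispersion term lowers the barrier, counted from the separated molecules, by 3.9 kcal/mol. Now the other levels, one at a time. Going from B3LYP-D3(BJ)/def2-SVP to PBE0-D3(BJ)/def2-SVP//B3LYP-D3(BJ)/def2-SVP, in electronic energy in the gas phase, raises the barrier, counted from the separated molecules, by 3.7 kcal/mol. Next, going from B3LYP-D3(BJ)/def2-SVP to ωB97X-D/def2-SVP//B3LYP-D3(BJ)/def2-SVP, in electronic energy in the gas phase, raises the barrier, counted from the separated molecules, by 10.1 kcal/mol. And for the remaining level, going from B3LYP-D3(BJ)/def2-SVP to M06-2X/6-31G(d)//B3LYP-D3(BJ)/def2-SVP, in electronic energy in the gas phase, raises the barrier, counted from the separated molecules, by 13.3 kcal/mol.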